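The question is how the endo and exo paths from `C=C(C=O)CC` and `C1=CC1` compare in their transition states and barriers.

The fork lies at one pair of starting structures. Both paths begin from `CC[C:6](=[CH2:9])[CH:3]=[O:4]` and `C1[CH:7]=[CH:5]1`, both make the same bonds, and they differ by name, endo and exo. The endo path is `CC[C:6](=[CH2:9])[CH:3]=[O:4].C1[CH:7]=[CH:5]1>>CC[C:6]1=[CH:3][O:4][C@H:5]2C[C@H:7]2[CH2:9]1`, and the exo path is `CC[C:6](=[CH2:9])[CH:3]=[O:4].C1[CH:7]=[CH:5]1>>CC[C:6]1=[CH:3][O:4][C@@H:5]2C[C@@H:7]2[CH2:9]1`. The two drawn products, `CC[C:6]1=[CH:3][O:4][C@H:5]2C[C@H:7]2[CH2:9]1` and `CC[C:6]1=[CH:3][O:4][C@@H:5]2C[C@@H:7]2[CH2:9]1`, have the same connectivity and carry opposite stereo marks at C5 and C7. They are mirror images, and the hand drawn is arbitrary, since each path gives both enantiomers.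

Reading the structures, two bonds form on either path. C9-C7 joins the methylene end of the open-chain molecule to one carbon of the three-membered ring, and O4-C5 joins the carbonyl oxygen to the other carbon of that double bond. Around these new bonds the drawn structures rearrange: C3-O4 drops to a single bond, C9-C6 drops to a single bond, C7-C5 drops to a single bond, and C6-C3 rises to a double bond. The ethyl group sits on C6. In the product, a ring of six atoms, C9, C6, C3, O4, C5 and C7, shares the C7-C5 edge with the three-membered ring, whose unlabelled carbon stays in place. At the transition state of each path, the reacting atoms likewise form a ring of six atoms.

For the questions that open here, by bond order is meant the Wiberg bond order in the IAO basis, at B3LYP-D3(BJ)/def2-SVP. What does each path come to in reaction energy? How high is each barrier? Where on the path does each transition state stand? How far have the forming bonds come, and on the endo path, which of C9-C7 and O4-C5 has come further?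

On the energies, unless something else is named, an energy here is an electronic energy at ωB97M-V/def2-TZVP on geometries from B3LYP-D3(BJ)/def2-SVP in the gas phase, and a barrier is counted from the separated molecules. Take the product sides: the reaction energy in electronic energy between the separate, relaxed molecules of the two sides at ωB97M-V/def2-TZVP//B3LYP-D3(BJ)/def2-SVP in the gas phase on the exo path, -53.3 kcal/mol, and that on the endo path, -53.3 kcal/mol, are about the same.

Next come the barriers of the two paths. Going from the exo path to the endo path lowers the barrier in electronic energy above the separated molecules at ωB97M-V/def2-TZVP//B3LYP-D3(BJ)/def2-SVP in the gas phase by 4.3 kcal/mol, from 18.8 kcal/mol to 14.5 kcal/mol. For the fork as posed, the endo path is favoured over the exo path, of the paths computed.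

What sets the two transition states apart? Start with their place along the path: the transition state is early in both paths. Then the forming bonds, with the paths side by side: the two paths are about the same in the mean share of their change in bond order that the two forming bonds have made, the share of its change in bond order that C9-C7 has made, the share of its change in bond order that O4-C5 has made and the synchronicity, all at the transition state. Within the endo path, the two new bonds can be set against each other: C9-C7 is further along than O4-C5 at the endo transition state.

The same two saddle points can be set side by side again: the barrier in electronic energy above the separated molecules at B3LYP-D3(BJ)/def2-SVP in the gas phase on the endo path, 8.3 kcal/mol, is lower than that on the exo path, 12.0 kcal/mol.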